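`[CoH:3]<-1(<-[P:4](C)(C)C)(<-[C-]#[O+])(<-[C-]#[O+])<-[CH2:1]=[CH:2]1Cc1cc(ccc1OC)-c1ccc2OCCOc2c1`

Our organic partner is a terminal alkene, C1-C2, held side-on by Co3, and a methylene ties C2 to a benzene ring that carries a methoxy group and a benzodioxane group. We put the step on the board: `[CoH:3]<-1(<-[P:4](C)(C)C)(<-[C-]#[O+])(<-[C-]#[O+])<-[CH2:1]=[CH:2]1Cc1cc(ccc1OC)-c1ccc2OCCOc2c1>>[Co:3]([C@@H:2](Cc1cc(ccc1OC)-c1cc2OCCOc2cc1)[CH3:1])(<-[C-]#[O+])(<-[C-]#[O+])<-[P:4](C)(C)C`. The step is an insertion of an alkene into a cobalt-hydrogen bond that gives the branched alkyl. We read the metal next, and H3 is bonded to Co3 alongside the alkene. In the starting complex Co3 holds trimethylphosphine and two carbon monoxide ligands. In the end drawing, C2 carries Co3, one hydrogen, the methylene and C1, and C1 has become a methyl group. We leave the two ring groups at the far end of the chain on the board and watch the metal. Which atoms change partners? C1-H3 forms, and Co3-H3 and Co3-C1 pass into an agostic contact. The source of structures and energies is OrbMol v2 (a neural network potential); OrbMol v2 aims to copy ωB97M-V/def2-TZVPD, and a small network taught at this level on like steps corrected both geometries and energies. The drawing leaves several matters open, and we take them in turn. Is the alkene lined up with H3 from the outset? The alkene starts turned across the bond from Co3 to H3 and must line up on the way. Does H3 leave the metal entirely? At the end H3 and C1 are held by Co3 in an agostic contact, which the drawing omits. Where does P4 go? On Co3, P4 starts opposite H3, and at the end it stands beside H3. Which spin state do we assign? All three points were calculated with paired spins, as a singlet. Do the ligands swap places beforehand? Forms with the ligands rearranged were not computed. Does another part of the molecule compete? No other reactive group of the molecule was tried. Now we write the shape at the three points on the board. Co3-C1 runs from 2.06 Å in the first minimum to 2.10 Å at the saddle and to 2.21 Å in the second minimum, and Co3-H3 runs from 1.46 Å through 1.49 Å at the saddle to 1.75 Å. C1-H3 goes from 1.63 Å in the transition structure to 1.16 Å in the second minimum. C2-C1 is 1.39 Å in the first minimum, 1.40 Å at the saddle and 1.50 Å in the second minimum, and at the transition state Co3-C2 is 2.07 Å, in the second minimum 1.96 Å. The angle C2-Co3-H3 is 87° in the transition state, and the angle Co3-H3-C1 measures 85° at the transition state. What does the passage cost? The zero is the first minimum, in gas-phase electronic energy. We read a barrier of 9.6 kcal/mol off the board. The barrier is that of one initial conformer. The end lies 2.2 kcal/mol above the start, which leaves 7.4 kcal/mol for the reverse step. Zero-point energy is not part of the electronic energies, and a hydrogen moves in this step. Which carbon ends on cobalt was set by the drawing and not found by the calculation.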